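Which groups sit on the reacting atoms of `Br[C:9]([CH:5]=[CH2:4])=[CH2:3].C/[N:8]=[CH:6]/c1ccncc1>>C[N:8]1[CH2:3][C:9](Br)=[CH:5][CH2:4][C@@H:6]1c1ccncc1`? C9 carries the bromine and stands between C3 and C5. C3 and C4 are bare methylene ends. C6 carries the pyridyl ring, and N8 carries a methyl group.

The step drawn here, read from left to right, is a hetero-Diels-Alder reaction of a diene with a heterodienophile.

What has to change? Two bonds form: C4-C6 and C3-N8 close a ring of six atoms. C5-C9 rises to a double bond, while C4-C5, C9-C3 and C6-N8 each drop to a single bond. The transition state is endo.

How hard should this be? The forecaster reasoned that the neutral imine would be a weak partner because nothing would protonate or coordinate N8. It expected the pyridyl ring on C6 to pull electron density from the carbon-nitrogen double bond. The forecaster judged that the bromine on C9 would do little to the terminal carbons. The forecaster concluded that the barrier would be that of an imine without activation.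

And the energy of the whole step? The forecaster reasoned that two pi bonds becoming two sigma bonds should run downhill. It expected less energy to be released than in an all-carbon case because the imine would contribute less and its conjugation with the pyridyl ring would be lost.

How high is the saddle point? Unless something else is named, an energy here is an electronic energy at ωB97M-V/def2-TZVP on geometries from B3LYP-D3(BJ)/def2-SVP in the gas phase and a barrier is counted from the separated molecules. The calculation finds a 25.2 kcal/mol barrier in electronic energy above the separated molecules at ωB97M-V/def2-TZVP//B3LYP-D3(BJ)/def2-SVP in the gas phase. As to this climb, the blind forecast of 27.0 kcal/mol for the barrier in electronic energy above the separated molecules at ωB97M-V/def2-TZVP//B3LYP-D3(BJ)/def2-SVP in the gas phase proved 1.8 kcal/mol too high, which counts as a hit.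

What does the number become in other kinds of energy? Zero-point energy brings a 26.8 kcal/mol barrier in electronic energy with zero-point energy above the separated molecules at ωB97M-V/def2-TZVP//B3LYP-D3(BJ)/def2-SVP in the gas phase. Next comes a 26.2 kcal/mol barrier in enthalpy above the separated molecules at ωB97M-V/def2-TZVP//B3LYP-D3(BJ)/def2-SVP in the gas phase. At B3LYP-D3(BJ)/def2-SVP in the gas phase, enthalpy in place of electronic energy moves the barrier, counted from the separated molecules, by 1.0 kcal/mol: the two values count as about the same.

Free energy is the next question. The harmonic treatment yields a 40.5 kcal/mol barrier in free energy (harmonic, 1 atm) above the separated molecules at ωB97M-V/def2-TZVP//B3LYP-D3(BJ)/def2-SVP in the gas phase. The treatment of low modes after Grimme yields a 41.2 kcal/mol barrier in free energy (low modes after Grimme, 1 atm) above the separated molecules at ωB97M-V/def2-TZVP//B3LYP-D3(BJ)/def2-SVP in the gas phase.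

The standard state of a free energy for dissolved molecules is a fixed concentration of each species in place of a fixed pressure. On that footing the harmonic treatment brings a 38.6 kcal/mol barrier in free energy (harmonic, 1 M) above the separated molecules at ωB97M-V/def2-TZVP//B3LYP-D3(BJ)/def2-SVP in the gas phase. The Grimme treatment brings a 39.3 kcal/mol barrier in free energy (low modes after Grimme, 1 M) above the separated molecules at ωB97M-V/def2-TZVP//B3LYP-D3(BJ)/def2-SVP in the gas phase.

Where does the step lead? The path ends with a reaction energy that comes to -27.7 kcal/mol in electronic energy between the minima at the two ends of the path at B3LYP-D3(BJ)/def2-SVP in the gas phase. The same minima give a reaction energy that comes to -29.9 kcal/mol in electronic energy between the minima at the two ends of the path at ωB97M-V/def2-TZVP//B3LYP-D3(BJ)/def2-SVP in the gas phase. The separate molecules give a reaction energy that comes to -33.8 kcal/mol in electronic energy between the separate, relaxed molecules of the two sides at ωB97M-V/def2-TZVP//B3LYP-D3(BJ)/def2-SVP in the gas phase. The blind forecast of -27.0 kcal/mol for the reaction energy in electronic energy between the separate, relaxed molecules of the two sides at ωB97M-V/def2-TZVP//B3LYP-D3(BJ)/def2-SVP in the gas phase proved 6.8 kcal/mol too high.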